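How much of the two new bonds is in place at the saddle point of this step, and what does reaching it cost?

The step as drawn is `Fc1c(F)c(F)c([N:8]=[N+:9]=[N-:2])c(F)c1F.O=C[CH:1]=[CH2:6]>>O=C[C@H:1]1[N:8](c2c(F)c(F)c(F)c(F)c2F)[N:9]=[N:2][CH2:6]1`. As drawn, from left to right, this step is a 1,3-dipolar cycloaddition of an azide to an alkene. Partner A is `[N-:2]=[N+:9]=[N:8]c1c(F)c(F)c(F)c(F)c1F`, which bears N2, N8 and N9, and partner B is `[CH2:6]=[CH:1]C=O`, which bears C1 and C6.

Which atoms meet? In partner A, N8 carries a benzene ring with five fluorine atoms, N9 stands in the middle of the nitrogen chain and N2 is the bare end of that chain. In partner B, C1 carries the carbonyl group and C6 is a methylene end. N8-C1 forms and N2-C6 forms, so a ring of five atoms closes in the product, made of C1, C6, N2, N9 and N8. C1-C6 drops to a single bond, and N8-N9 drops to a single bond. Neither partner loses an atom. Each partner has two unlike ends, and that leaves an open question about the two new bonds at the saddle point.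

How long are they there? The saddle point carries a single imaginary frequency of 371i cm-1. The optimised structure has lengths of 2.17 Å for N8-C1 and 2.02 Å for N2-C6 at the transition state, with the carbonyl group on C1 s-trans. In the finished ring the same two bonds reach an N8-C1 distance of 1.47 Å at the product end of the path and an N2-C6 distance of 1.48 Å.

How far has each bond changed? The charges are IAO charges and the bond orders are of Wiberg's kind, in the IAO basis, at B3LYP-D3(BJ)/def2-SVP. Here N8-C1 stands at 31% of its change in bond order at the transition state, and N2-C6 stands at 45% of its change in bond order. Of the two bonds that drop to single bonds, the computed structure has an N8-N9 bond order of 1.38 and a C1-C6 bond order of 1.46.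

Where does this place the saddle point between the two ends of the path? The two forming bonds have made 38% of their change in bond order on average, and the saddle point is early.

Does an intermediate lie on the way? The path runs in one stage, with a synchronicity of 0.81 at the transition state.

Which partner gives electrons to the other? The calculation places a net charge of -0.02 e on partner A at the transition state and a net charge of 0.02 e on partner B at the transition state. Among the frontier orbitals, the gap from the HOMO of partner A to the LUMO of partner B at B3LYP-D3(BJ)/def2-SVP, 5.0 eV, is smaller than the gap from the HOMO of partner B to the LUMO of partner A at B3LYP-D3(BJ)/def2-SVP, 5.4 eV.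

How high is the climb to this structure? Unless something else is named, an energy here is an electronic energy at ωB97M-V/def2-TZVP on geometries from B3LYP-D3(BJ)/def2-SVP in the gas phase and a barrier is counted from the complex of the two partners. The calculation gives a 22.1 kcal/mol barrier in electronic energy above the complex of the two partners at ωB97M-V/def2-TZVP//B3LYP-D3(BJ)/def2-SVP in the gas phase.

What does it cost to bend each partner into shape, and what comes back from their contact? The 23.0 kcal/mol of electronic energy to distort partner A, the 6.7 kcal/mol of electronic energy to distort partner B and the electronic interaction energy of -20.0 kcal/mol between them add up to the barrier of 9.7 kcal/mol in electronic energy above the separated molecules at B3LYP-D3(BJ)/def2-SVP in the gas phase.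

Where does the step end? The path closes with a reaction energy of -20.3 kcal/mol in electronic energy between the minima at the two ends of the path at ωB97M-V/def2-TZVP//B3LYP-D3(BJ)/def2-SVP in the gas phase.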